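`C=C/[CH:9]=[N+:5](/C)[CH2-:3].OC[C:8]#[CH:4]`

Read the drawing first. In the first molecule, C9 carries a vinyl group and a hydrogen, and a double bond joins it to N5. N5 carries a methyl group and the positive charge. Its other neighbour, C3, is a methylene end with the negative charge, so the molecule is neutral overall. In the second molecule, a triple bond joins C8 and C4. C8 carries the hydroxymethyl group and C4 carries a hydrogen. The hydroxyl group sits one carbon away from C8 and stands on none of the bonds that change. The reaction as drawn is `C=C/[CH:9]=[N+:5](/C)[CH2-:3].OC[C:8]#[CH:4]>>C=C[C@H:9]1[N:5](C)[CH2:3][C:8](CO)=[CH:4]1`.

The step drawn here, read from left to right, is a 1,3-dipolar cycloaddition of an azomethine ylide to an alkyne.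

The product as drawn has a ring of five atoms: N5, C3, C8, C4 and C9. Two bonds form, C9-C4 and C3-C8, and they close that ring. C4, with its hydrogen, ends up joined to C9, the carbon with the vinyl group. C8, with the hydroxymethyl group, ends up joined to the methylene carbon C3. C9-N5 drops to a single bond. C4-C8 is drawn triple on the left and double on the right. The formal charges on N5 and C3 are gone from the drawn product, and C9 is a stereocentre there.

Now for the calculation. In what comes, the level is B3LYP-D3(BJ)/def2-SVP in the gas phase and the energies are given in electronic energy, unless something else is named; a barrier is counted from the complex of the two partners. Throughout, by bond order is meant the Wiberg bond order in the IAO basis.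

Where does the transition state lie? The transition state lies at 27% of the stretch of the path in which the bonds change. Look at C9-C4 and C3-C8 there: 27% into the stretch of the path in which the bonds change, the electronic energy at B3LYP-D3(BJ)/def2-SVP in the gas phase stands at 4.1 kcal/mol above the complex of the two partners; C9-C4 is 2.51 Å long (bond order 0.20), C3-C8 is 2.38 Å long (0.24).

How high is the climb to that point? The calculation gives a barrier of 4.1 kcal/mol in electronic energy above the complex of the two partners at B3LYP-D3(BJ)/def2-SVP in the gas phase. Beside it stands a barrier of 4.7 kcal/mol in electronic energy above the complex of the two partners at ωB97M-V/def2-TZVP//B3LYP-D3(BJ)/def2-SVP in the gas phase.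

How far have the two forming bonds come at the transition state? The two forming bonds have made 20% of their change in bond order at the transition state, on average: by that measure (under 40% early, over 60% late) it is early; where it lies on the way, in per cent of the stretch, is another measure.

The path runs in one stage.

How long are C9-C4 and C3-C8 on the product side of the transition state? 76% into the stretch of the path in which the bonds change, the electronic energy at B3LYP-D3(BJ)/def2-SVP in the gas phase stands at 32.2 kcal/mol below the complex of the two partners; C9-C4 is 1.94 Å long (bond order 0.77), C3-C8 is 1.73 Å long (0.87).

At 76% of that stretch the path is not yet at its end: the energy there lies 40.8 kcal/mol above the minimum at the product end of the path. The step has a reaction energy of -73.0 kcal/mol in electronic energy between the minima at the two ends of the path at B3LYP-D3(BJ)/def2-SVP in the gas phase.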